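Notes to self on `N[C:7](=[O:9])[CH:3](N)[C:8](N)=O>>N/[C:7]([O:9][C:8](N)=O)=[CH:3]/N`. Read the drawing before anything else. C3 is the saturated carbon in the middle: it bears one hydrogen, an amino group and two amide carbons, C7 and C8. C7 carries an amino group and the carbonyl oxygen O9. C8 carries its own amino group and its own carbonyl oxygen, and both stay on it in the product. In the product C8 sits on O9. So C8-O9 forms and C3-C8 breaks. C3-C7 rises to a double bond, and C7-O9 drops to a single bond. The reacting atoms C3, C7, O9 and C8 make a ring of four atoms at the transition state.

What would one guess from the structures alone? The forecaster reasoned that a four-membered cyclic arrangement with a carbon migrating between two positions is electronically awkward, so the barrier should be large. It reasoned that the amino groups would give some push-pull help, and that the product should offer no real driving force. On geometry, the forecaster pictured C8 between C3 and O9, partly bonded to both. The forecaster argued that the carbon-carbon single bond is weak next to the carbon-oxygen bond being made, and that the amino group on C3 should stabilise the leaving carbon. It therefore expected C3-C8 to be strongly stretched and C8-O9 to be still long.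

The energies are electronic energies at B3LYP-D3/TZVP in the gas phase, each side as the set optimised it: the energies and the saddle point come from the RGD1 data set, which assigned the saddle point to this reaction with a trained classifier and reports no path followed from it at a DFT level. Ours are the bond orders (Wiberg, IAO basis) and the IAO charges, at B3LYP-D3(BJ)/def2-SVP on the set's geometries.

How long are the two bonds at the saddle point? The calculation gives lengths of 1.78 Å for C8-O9 and 2.18 Å for C3-C8 at the transition state. On the forming bond: the forecast of 1.95 Å for C8-O9 was 0.17 Å too long. On the breaking bond: the forecast of 2.05 Å for C3-C8 was 0.13 Å too short, which counts as a hit. On how far each has come: C8-O9 stands at 44% of its change in bond order, and C3-C8 stands at 67% of its change in bond order. On the comparison of the two: the blind forecast that C3-C8 would be further along than C8-O9 at the transition state has the numbers leaning in its favour: they put C3-C8 ahead, though not by enough on every measure for a firm call. On the average, the two forming and breaking bonds have made 56% of their change in bond order on average at the transition state, and the saddle point is central. Where does the charge sit in the ring? The calculation puts 0.52 e on C8 at the transition state, -0.20 e on C3 and -0.51 e on O9.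

How high is the climb? The calculation gives a 77.4 kcal/mol barrier above the reactant. On that height: the blind forecast of 40.0 kcal/mol for the barrier was 37.4 kcal/mol too low. The two sides compare by a 29.4 kcal/mol reaction energy. For the way back the calculation gives a 48.0 kcal/mol reverse barrier above the product.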